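At the reactant end of the path every bond is still as drawn on the left of the reaction: `C[B:7](C)[CH2:6]/[CH:5]=[CH:8]/c1ccccc1>>C[B:7](C)[C@H:8](c1ccccc1)[CH:5]=[CH2:6]`. As drawn, from left to right, this step is a 1,3-borotropic shift of an allylboron compound.

Take the left-hand molecule atom by atom. Boron, B7, carries two methyl groups and a third carbon, the methylene C6. C6 has two hydrogens and is joined to C5, a carbon with one hydrogen and nothing on it besides its two carbon neighbours. C5 is double-bonded to C8, and C8 has one hydrogen and a phenyl group. Read from boron outward, the chain runs B7, C6, C5, C8, with the phenyl group at the other end of the double bond from the methylene.

Now the right-hand molecule. The same atoms are all there: nothing has joined and nothing has left, so the two structures are isomers. Boron keeps its two methyl groups and is bonded to three carbons on both sides of the arrow, but its third carbon is now C8. C8 holds boron, the phenyl group, one hydrogen and C5, four different groups, and the drawing gives it a defined configuration. C5 is double-bonded to C6, and C6 is a bare methylene end with its two hydrogens.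

Four bonds take part. B7-C8 forms. B7-C6 breaks. C6-C5 rises to a double bond. C5-C8 drops to a single bond. That makes one bond to boron gained and one lost, with the double bond moving across the three carbons. C5 stays in the middle and keeps its hydrogen. Boron moves from one end of the three-carbon unit to the other, onto the carbon with the phenyl group.

Now what the reacting atoms bear. C6 carries two hydrogens, C5 carries one, and the one group on the carbon chain is the phenyl group on C8. On the left that phenyl group stands directly on the double bond. On the right it stands one carbon away from the double bond, on the carbon that holds boron. The bonds of the phenyl ring and the two bonds from boron to methyl stay as drawn.

Energies are electronic, at B3LYP-D3(BJ)/def2-SVP in the gas phase, counted from the minimum at the reactant end of the path; how far a bond has come means the share made of its change in Wiberg bond order between the path's two ends. This step's barrier is 16.2 kcal/mol and its reaction energy +5.9 kcal/mol. The saddle point has B7-C8 at 1.76 Å (bond order 0.63) and B7-C6 at 1.97 Å (bond order 0.47). The 135 steps of its class, computed alike, have a median of 54% for how far the two forming and breaking bonds have come at the saddle point, and eight of ten lie between 49% and 59%; here it is 60% on the mean: this step lies at the upper edge of that span, within a point of its end. These steps split at their median reaction energy, +4.5 kcal/mol: the less uphill half has its saddle points at a median of 52%, the other half at 54%: 2 points apart, the less uphill half the less far along, but step by step the tie is weak (a correlation of +0.49 between reaction energy and progress; under +0.50): in this class the two halves do not part clearly; this step is of the more uphill half. Its class beside two others computed alike, in the order of their median reaction energies; each gives that median and the median of how far the bonds have come at the saddle points: 33 steps of the kind a transfer of two hydrogens from a dihydroarene to an alkene, drawn as one step: -39.0 kcal/mol, 40%; 118 steps of the kind a six-electron ring closure of a dienylketene to a cyclohexa-2,4-dienone: -28.6 kcal/mol, 27%; this step's own class, 135 steps: +4.5 kcal/mol, 54%. On a next step of this step's class allow for 5 points to either side of the class's median: eight of ten or more of its steps lie within that.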